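`CO[C:5](=O)[C@:6]1(C)[CH:1]=[CH:8][C:9](C2OCCO2)=[CH:2]1`

Notes to self on this shift, starting from the drawing. The ring has five carbons: C6, C1, C8, C9 and C2. C6 is the quaternary carbon and the stereocentre as drawn. It carries a methyl group and the ester group, and the ester's carbonyl carbon is C5, which also holds the methoxy oxygen. C6 has two ring neighbours. C1 carries one hydrogen and is double-bonded to C8. C2 also carries one hydrogen and is double-bonded to C9. C9 sits between C8 and C2 and holds the dioxolane ring, which stays untouched in the drawing.

The reaction as drawn: `CO[C:5](=O)[C@:6]1(C)[CH:1]=[CH:8][C:9](C2OCCO2)=[CH:2]1>>CO[C:5](=O)[C@H:1]1[C:6](C)=[CH:2][C:9](C2OCCO2)=[CH:8]1`.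

The step drawn here, read from left to right, is a [1,5]-sigmatropic shift of an acyl group around a cyclopentadiene ring.

Reading across the two sides, the ester group moves from C6 to its ring neighbour C1, so C5-C1 forms and C5-C6 breaks. C1 now has four single bonds, to C5, C6, C8 and its hydrogen, and it is the stereocentre of the right-hand structure. C6 keeps its methyl group. The ring double bonds move too: C6-C2 rises to a double bond, C8-C9 rises to a double bond, C1-C8 drops to a single bond and C9-C2 drops to a single bond. The methyl group, the dioxolane ring and the methoxy oxygen all stay on the atoms that hold them on the left.

Conventions for these notes: energies are given in electronic energy at B3LYP-D3(BJ)/def2-SVP in the gas phase, unless something else is named, and a barrier is counted from the minimum at the reactant end of the path. Also, bond orders are Wiberg bond orders in the IAO basis.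

The atom to watch along the path is C5, the ester carbon, with the ring carbons C6 and C1 as its neighbours. In the calculation, at 2% of the stretch of the path in which the bonds change the electronic energy at B3LYP-D3(BJ)/def2-SVP in the gas phase is 7.2 kcal/mol above the minimum at the reactant end of the path, with C5-C1 at 2.23 Å (bond order 0.07), C5-C6 at 1.57 Å (0.86).

Along the path the bonds change in one stage.

Where does the transition state lie? The transition state lies at 50% of the stretch of the path in which the bonds change.

How high is the barrier? The calculation gives a barrier of 26.7 kcal/mol in electronic energy above the minimum at the reactant end of the path at B3LYP-D3(BJ)/def2-SVP in the gas phase. Beside it stands a barrier of 29.7 kcal/mol in electronic energy above the minimum at the reactant end of the path at ωB97M-V/def2-TZVP//B3LYP-D3(BJ)/def2-SVP in the gas phase.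

How far have C5-C1 and C5-C6 changed at the transition state? The two forming and breaking bonds have made 49% of their change in bond order at the transition state, on average: by that measure (under 40% early, over 60% late) it is central; where it lies on the way, in per cent of the stretch, is another measure.

Now C5 once more, with C6 and C1 on either side of it. On the computed path, at 98% of the stretch of the path in which the bonds change the electronic energy at B3LYP-D3(BJ)/def2-SVP in the gas phase is 5.2 kcal/mol above the minimum at the reactant end of the path, with C5-C1 at 1.56 Å (bond order 0.88), C5-C6 at 2.25 Å (0.06). The point at 98% of that stretch is not the path's end: its energy stands 8.9 kcal/mol above the minimum at the product end of the path. The step carries a -3.7 kcal/mol reaction energy in electronic energy between the minima at the two ends of the path at B3LYP-D3(BJ)/def2-SVP in the gas phase.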